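`CCc1ccc[c:6]([O:5][C:8](SC)=[S:3])c1`

Let us look at what is on the board. A benzene ring carries an ethyl group, and meta to it stands C6, the ring carbon that holds O5. O5 leads on to C8, and C8 carries two further atoms: S3, doubly bound, and the sulfur of a methylsulfanyl group. C6 has O5 on it, while S3 sits one atom along, on C8. Here is the step: `CCc1ccc[c:6]([O:5][C:8](SC)=[S:3])c1>>CCc1ccc[c:6]([S:3][C:8](SC)=[O:5])c1`. The step drawn here, read from left to right, is a 1,3 shift of an aryl group from oxygen to sulfur in O-aryl thiono compounds.

Reading the two sides against each other, C6-S3 forms and C6-O5 breaks. In the drawing, O5-C8 rises to a double bond and C8-S3 drops to a single bond. The ethyl group and the methylsulfanyl group stay where they are.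

Now the questions we want up here. How high is the saddle point that joins these two structures? And when somebody quotes one number for that height, which number is it? Does it stay put as we pass from one kind of energy to another, and as we change the method while the structures stay fixed?

For all that follows, energies are given in electronic energy at ωB97M-V/def2-TZVP//B3LYP-D3(BJ)/def2-SVP in the gas phase and a barrier is counted from the reactant at its lowest located minimum, unless something else is named. The climb to the saddle point comes out as a barrier of 42.0 kcal/mol above the reactant at its lowest located minimum, in electronic energy at ωB97M-V/def2-TZVP//B3LYP-D3(BJ)/def2-SVP in the gas phase.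

Let us walk from that bare electronic energy through the other kinds. Next along the way comes a barrier of 40.3 kcal/mol above the reactant at its lowest located minimum, in electronic energy with zero-point energy at ωB97M-V/def2-TZVP//B3LYP-D3(BJ)/def2-SVP in the gas phase. Then we reach a barrier of 40.2 kcal/mol above the reactant at its lowest located minimum, in enthalpy at ωB97M-V/def2-TZVP//B3LYP-D3(BJ)/def2-SVP in the gas phase. For the free energy we write down a barrier of 41.1 kcal/mol above the reactant at its lowest located minimum, in free energy (harmonic, 1 atm) at ωB97M-V/def2-TZVP//B3LYP-D3(BJ)/def2-SVP in the gas phase. Treating the low modes differently, we write a barrier of 40.5 kcal/mol above the reactant at its lowest located minimum, in free energy (low modes after Grimme, 1 atm) at ωB97M-V/def2-TZVP//B3LYP-D3(BJ)/def2-SVP in the gas phase.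

The standard state of a free energy is the reference to which every species is referred, a fixed pressure for a gas and a fixed molar concentration for a dissolved species. Changing that reference, the board shows a barrier of 41.1 kcal/mol above the reactant at its lowest located minimum, in free energy (harmonic, 1 M) at ωB97M-V/def2-TZVP//B3LYP-D3(BJ)/def2-SVP in the gas phase. The same change, with the other treatment of the low modes, gives a barrier of 40.5 kcal/mol above the reactant at its lowest located minimum, in free energy (low modes after Grimme, 1 M) at ωB97M-V/def2-TZVP//B3LYP-D3(BJ)/def2-SVP in the gas phase.

Now we hold the structures still and change the method. Keeping the structures of the saddle point and of the minima on both sides as B3LYP-D3(BJ)/def2-SVP gave them, the barrier in electronic energy above the reactant at its lowest located minimum in the gas phase is 40.7 kcal/mol at B3LYP-D3(BJ)/def2-SVP, 38.2 kcal/mol at B3LYP-D3(BJ)/def2-TZVP, 44.9 kcal/mol at ωB97X-D/def2-SVP and 42.0 kcal/mol at ωB97M-V/def2-TZVP. Two of these we can set against the level that supplied the geometries. Set against B3LYP-D3(BJ)/def2-SVP, B3LYP-D3(BJ)/def2-TZVP//B3LYP-D3(BJ)/def2-SVP lowers the barrier, counted from the reactant at its lowest located minimum, by 2.5 kcal/mol; both barriers are in electronic energy in the gas phase. Set against B3LYP-D3(BJ)/def2-SVP, ωB97X-D/def2-SVP//B3LYP-D3(BJ)/def2-SVP raises the barrier, counted from the reactant at its lowest located minimum, by 4.2 kcal/mol; both barriers are in electronic energy in the gas phase.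

Where does the step lead, at `CCc1cccc(SC(=O)SC)c1`? The step has a reaction energy of -13.0 kcal/mol between the minima at the two ends of the path, in electronic energy at B3LYP-D3(BJ)/def2-SVP in the gas phase. It has a reaction energy of -14.5 kcal/mol between the minima at the two ends of the path, in electronic energy at ωB97M-V/def2-TZVP//B3LYP-D3(BJ)/def2-SVP in the gas phase.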